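Five atoms form a ring at the transition state of all four members, and a careful reader asks at once which five they are. The reaction as drawn for the dimethoxymethyl member is `COC(=O)[CH:6]=[N+:4]=[N-:2].COC(OC)[C:5]#[CH:3]>>COC(=O)[C@@H:6]1[N:4]=[N:2][C:5](C(OC)OC)=[CH:3]1`. Its two partners, with their labels, are `COC(=O)[CH:6]=[N+:4]=[N-:2]` and `COC(OC)[C:5]#[CH:3]`. The diazo compound brings C6, N4 and N2, the alkyne brings C3 and C5, and the ring runs C6, N4, N2, C5, C3 and back to C6. Two bonds form, C6-C3 and N2-C5, and as drawn none breaks. C6-N4 drops to a single bond. C3-C5, drawn triple in the alkyne, stands double in the product.

What, then, differs from member to member? The diazo compound `COC(=O)[CH:6]=[N+:4]=[N-:2]` is common to all four. The alkyne changes, and within it one thing alone: the group on C5, the atom that receives N2. That group sits directly on a ring atom. C3 keeps its hydrogen in every member, and C6 keeps its hydrogen and its ester group.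

The drawn structures allow a grouping by the atom joined to C5. In `C#CC(OC)OC` and in `C#CC1OCCO1`, that carbon bears one hydrogen and two oxygens; the oxygens carry a methyl group each in the dimethoxymethyl member and are tied into a ring in the 1,3-dioxolan-2-yl member. In `C#CC(F)F`, the same carbon bears one hydrogen and two fluorines. In `C#Cc1ncco1`, it is a ring carbon standing between an oxygen and a nitrogen, and it bears no hydrogen.

Three questions are open at this point. Do the two members with oxygens on that carbon stand side by side in their barriers? Does any other quantity change along with the barrier? And what has to be measured before either answer can be trusted?

The barriers have to be known before anything else can be compared. Before any energy is read, unless the sentence names something else, read every energy as electronic energy at ωB97M-V/def2-TZVP on geometries from B3LYP-D3(BJ)/def2-SVP in the gas phase and every barrier as measured from the complex of the two partners. Set side by side, in rising order of the barrier in electronic energy above the complex of the two partners at ωB97M-V/def2-TZVP//B3LYP-D3(BJ)/def2-SVP in the gas phase: the difluoromethyl member, 20.9 kcal/mol; the 1,3-dioxolan-2-yl member, 22.6 kcal/mol, and the oxazol-2-yl member, 23.4 kcal/mol, and the dimethoxymethyl member, 23.5 kcal/mol, about the same. A sceptic next wants the width of that spread, and the calculation finds a range of 2.6 kcal/mol between the lowest and the highest value of the barrier in electronic energy above the complex of the two partners at ωB97M-V/def2-TZVP//B3LYP-D3(BJ)/def2-SVP in the gas phase in the series. Does the spread belong to one functional alone? The method used for the geometries supplies its own barriers, and for these the calculation has a range of 2.1 kcal/mol between the lowest and the highest value of the barrier in electronic energy above the complex of the two partners at B3LYP-D3(BJ)/def2-SVP in the gas phase in the series.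

The next thing to check is the energy of the whole step, from one end of the path to the other. In rising order of the reaction energy in electronic energy between the minima at the two ends of the path at ωB97M-V/def2-TZVP//B3LYP-D3(BJ)/def2-SVP in the gas phase: the difluoromethyl member, -46.0 kcal/mol, and the 1,3-dioxolan-2-yl member, -45.5 kcal/mol, about the same; the oxazol-2-yl member, -44.2 kcal/mol; the dimethoxymethyl member, -42.5 kcal/mol.

How far have the bonds come at the saddle point? That question needs a definition: by bond order is meant the Wiberg bond order in the IAO basis, by charge the IAO charge, at B3LYP-D3(BJ)/def2-SVP. The transition state is early in all four members. Measured by bond order, the two forming bonds have made 28% of their change in bond order on average at the transition state of the dimethoxymethyl member, and the two forming bonds have made 28% of their change in bond order on average at the transition state of the oxazol-2-yl member. For the other two alkynes, the two forming bonds have made 28% of their change in bond order on average at the transition state of the difluoromethyl member, and the two forming bonds have made 28% of their change in bond order on average at the transition state of the 1,3-dioxolan-2-yl member.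

An average can hide detail, and a single distance is worth asking about separately. How long is C6-C3 at that point? In rising order of the length of C6-C3 at the transition state: the oxazol-2-yl member, 2.15 Å; the difluoromethyl member, 2.19 Å, and the dimethoxymethyl member, 2.20 Å, and the 1,3-dioxolan-2-yl member, 2.21 Å, about the same. And how evenly do the two forming bonds share the change? In rising order of the synchronicity at the transition state: the oxazol-2-yl member, 0.78; the difluoromethyl member, 0.84, and the dimethoxymethyl member, 0.88, and the 1,3-dioxolan-2-yl member, 0.89, about the same.

There remains the charge on the two alkyne carbons, which carry the change of group most directly as drawn, one of them bearing it and the other bearing hydrogen. Take the hydrogen-bearing atom: in rising order of the charge on C3 at the transition state: the 1,3-dioxolan-2-yl member, -0.22 e, and the dimethoxymethyl member, -0.22 e, about the same; the difluoromethyl member, -0.19 e, and the oxazol-2-yl member, -0.18 e, about the same. The group itself stands on C5, and there the calculation places -0.07 e on C5 at the transition state of the dimethoxymethyl member and -0.09 e on C5 at the transition state of the oxazol-2-yl member. Beside these stand -0.11 e on C5 at the transition state of the difluoromethyl member and -0.10 e on C5 at the transition state of the 1,3-dioxolan-2-yl member.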